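Start with what the drawing of `Cc1[nH][c:1](O)[cH:2][n:7]1` shows. C1 is a ring carbon that carries a hydroxyl group and is bonded to the ring nitrogen that bears a hydrogen. Its ring neighbour C2 carries H2 and is bonded to the other ring nitrogen, N7. A methyl group sits on the carbon between the two nitrogens, away from the reacting atoms.

The product is `CC1=[N+:7]=[C-:2][C@H:1](O)N1`. Here the former H2 stands on C1, which now has four single bonds, while C2 is left with a formal negative charge beside a formally positive N7. Read from the two drawings, the C2-H2 bond breaks and the C1-H2 bond forms. The hydrogen moves from one carbon to its direct neighbour, and at the saddle point the reacting atoms C1, C2 and H2 form a ring of three atoms.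

What has to be known before any height is quoted? From where the barrier is counted, in which kind of energy, and where the geometries come from. The convention is this: barriers are counted from the minimum at the reactant end of the path; unless something else is named they are given in electronic energy, in the gas phase, at B3LYP-D3(BJ)/def2-SVP.

How high is the climb at the level that found the geometries? The calculation gives a barrier of 78.9 kcal/mol in electronic energy above the minimum at the reactant end of the path at B3LYP-D3(BJ)/def2-SVP in the gas phase. And where does the path end? The same calculation gives a reaction energy in electronic energy between the minima at the two ends of the path at B3LYP-D3(BJ)/def2-SVP in the gas phase that comes to 69.7 kcal/mol.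

How does the number move when the same stationary points are taken through single points elsewhere? The calculation gives a barrier of 76.4 kcal/mol in electronic energy above the minimum at the reactant end of the path at M06-2X/def2-TZVP//B3LYP-D3(BJ)/def2-SVP in the gas phase. As for the shift, in electronic energy in the gas phase, the change from B3LYP-D3(BJ)/def2-SVP to M06-2X/def2-TZVP//B3LYP-D3(BJ)/def2-SVP lowers the barrier, counted from the minimum at the reactant end of the path, by 2.5 kcal/mol. For the end of the path the calculation gives a reaction energy in electronic energy between the minima at the two ends of the path at M06-2X/def2-TZVP//B3LYP-D3(BJ)/def2-SVP in the gas phase that comes to 67.0 kcal/mol.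

What is still to be asked? The calculation gives a barrier of 73.7 kcal/mol in electronic energy above the minimum at the reactant end of the path at ωB97M-V/def2-TZVP//B3LYP-D3(BJ)/def2-SVP in the gas phase. For the product side it gives a reaction energy in electronic energy between the minima at the two ends of the path at ωB97M-V/def2-TZVP//B3LYP-D3(BJ)/def2-SVP in the gas phase that comes to 63.5 kcal/mol. As for the shift, in electronic energy in the gas phase, the change from B3LYP-D3(BJ)/def2-SVP to ωB97M-V/def2-TZVP//B3LYP-D3(BJ)/def2-SVP lowers the barrier, counted from the minimum at the reactant end of the path, by 5.2 kcal/mol.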